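Notes on what sits at the reacting atoms, straight from the drawing: `Fc1cccc([N:2]=[N+:7]=[N-:3])c1.C[C:8]#[C:6]Br>>C[c:8]1[n:3][n:7][n:2](-c2cccc(F)c2)[c:6]1Br`. The step drawn here, read from left to right, is a 1,3-dipolar cycloaddition of an azide to an alkyne.

The azide is a chain of three nitrogens, N2, N7 and N3, with a benzene ring on N2; that ring carries a fluorine meta to N2. N7 has the formal plus charge, N3 has the formal minus charge, and N3 is bonded only to N7. The alkyne has a methyl group on C8 and a bromine on C6, with C6-C8 as its triple bond. The product is a neutral triazole, a ring of five atoms: three nitrogens in a row and two carbons. Two bonds form: N2-C6 joins the nitrogen bearing the aryl ring to the carbon bearing bromine, and N3-C8 joins the terminal nitrogen to the carbon bearing the methyl group. No bond breaks. The triple bond is gone: C6-C8 is a ring bond in the product, and the aryl ring and the bromine stand on the neighbouring ring atoms N2 and C6. Neither formal charge of the azide remains in the drawn product.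

The geometries come from B3LYP-D3(BJ)/def2-SVP and stay the same at both levels; reaction energies are differences between the separate, relaxed molecules of the two sides; electronic energies in the gas phase are used throughout. At B3LYP/def2-SVP this step's reaction energy is -62.4 kcal/mol; at B3LYP-D3(BJ)/def2-SVP it is -70.3 kcal/mol: a shift of -7.9 kcal/mol. Over 427 counted steps of this class, the same change of level shifts the reaction energy by -6.7 kcal/mol in the median, by -8.2 kcal/mol to -5.3 kcal/mol in eight of ten; this step is among those counted and lies inside that span. For a further step in this class, its reaction energy at B3LYP/def2-SVP less 6.7 kcal/mol stands for the one at B3LYP-D3(BJ)/def2-SVP, with a margin of 1.5 kcal/mol (how far the span above reaches from its median); the margin is on the shift between the two levels alone, not on how accurate either level is. This step by the rule: -62.4 kcal/mol less 6.7 kcal/mol comes to -69.1 kcal/mol; the value computed at B3LYP-D3(BJ)/def2-SVP is -70.3 kcal/mol; the difference, 1.2 kcal/mol, is inside the margin.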